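Let us look at what sits around the reacting atoms before we ask anything about energy. We draw one member in full, `C[N:7]=[C:2]=Nc1ccccc1Cl.C[C:10](=[O:1])[OH:6]>>C[NH:7]/[C:2](=N/c1ccccc1Cl)[O:1][C:10](C)=[O:6]`. Read the left side from the methyl end. A methyl group sits on N7, N7 is double-bonded to the central carbon C2, and C2 is double-bonded to a second nitrogen, which carries the 2-chlorophenyl ring. The other molecule is acetic acid, `C[C:10](=[O:1])[OH:6]`, where C10 carries a methyl group, the carbonyl oxygen O1 and the hydroxyl oxygen O6, and O6 carries H6.

Now we connect the two. In every member the same changes are drawn: C2-O1 forms, N7-H6 forms, and O6-H6 breaks. Two bonds form and one breaks. Along with them, N7-C2 drops to a single bond, O1-C10 drops to a single bond, and C10-O6 rises to a double bond. The product of this member is `C[NH:7]/[C:2](=N/c1ccccc1Cl)[O:1][C:10](C)=[O:6]`, with the former H6 on N7 and with O6 as the new carbonyl oxygen on C10.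

What differs from member to member? Only the group on the second nitrogen. N7 keeps its methyl group throughout, and the acid is the same in all five. The varied group touches none of the reacting atoms: it stands on the nitrogen at the far side of C2 from N7.

Beside the 2-chlorophenyl member we draw `CN=C=Nc1cc(F)cc(F)c1`, the 3,5-difluorophenyl member. In these two a carbon of a benzene ring sits directly on the nitrogen. The chlorine stands next to that ring carbon in the one, and the two fluorines stand on either side of the ring carbon opposite it in the other. In `CN=C=NCc1ccccc1`, the benzyl member, a methylene group stands between the nitrogen and the benzene ring. In `CN=C=NC(F)(F)F`, the trifluoromethyl member, the nitrogen bears a carbon with three fluorines. In `CN=C=NC1OCCO1`, the 1,3-dioxolan-2-yl member, it bears the carbon of a five-membered ring that sits between the ring's two oxygens. Counting by the atom bonded to the nitrogen, two members have a benzene ring carbon there and three have a saturated carbon.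

From these drawings alone, what would one expect? The forecaster reasoned that the electron demand at C2 would decide the height of the climb. It argued that a withdrawing group on the second nitrogen would make C2 a better acceptor and would lower the barrier. It expected that an electron-releasing alkyl group would do the opposite. The lost basicity at N7 was thought to matter less. The forecaster argued that the trifluoromethyl group would be the strongest withdrawer and would give the lowest barrier. The 3,5-difluorophenyl ring should come next, with its two fluorines withdrawing and the ring conjugating the nitrogen lone pair away from the cumulene. The 2-chlorophenyl ring should withdraw less and should stand third. The 1,3-dioxolan-2-yl group should withdraw without conjugation and should stand behind the two aryl rings. The forecaster expected that the benzyl group would release electrons like an alkyl group and would give the highest barrier.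

Time to put numbers under these drawings. For everything that comes, the level is ωB97M-V/def2-TZVP//B3LYP-D3(BJ)/def2-SVP in the gas phase and the energies are given in electronic energy, unless something else is named; a barrier is counted from the complex of the two partners. The blind forecast that the barriers would rise in the order the trifluoromethyl member, the 3,5-difluorophenyl member, the 2-chlorophenyl member, the 1,3-dioxolan-2-yl member and the benzyl member does not hold: in rising order of the barrier in electronic energy above the complex of the two partners at ωB97M-V/def2-TZVP//B3LYP-D3(BJ)/def2-SVP in the gas phase: the trifluoromethyl member, 15.2 kcal/mol; the 2-chlorophenyl member, 17.3 kcal/mol, and the 3,5-difluorophenyl member, 17.5 kcal/mol, and the benzyl member, 18.0 kcal/mol, about the same; the 1,3-dioxolan-2-yl member, 19.4 kcal/mol. Across the five, the calculation gives a range of 4.2 kcal/mol between the lowest and the highest value of the barrier in electronic energy above the complex of the two partners at ωB97M-V/def2-TZVP//B3LYP-D3(BJ)/def2-SVP in the gas phase in the series. The geometry method by itself gives a range of 3.7 kcal/mol between the lowest and the highest value of the barrier in electronic energy above the complex of the two partners at B3LYP-D3(BJ)/def2-SVP in the gas phase in the series.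

We turn to the whole step, from one end of the path to the other. In the calculation, in rising order of the reaction energy in electronic energy between the minima at the two ends of the path at ωB97M-V/def2-TZVP//B3LYP-D3(BJ)/def2-SVP in the gas phase: the trifluoromethyl member, -17.2 kcal/mol; the 3,5-difluorophenyl member, -11.7 kcal/mol, and the 2-chlorophenyl member, -11.4 kcal/mol, about the same; the benzyl member, -9.4 kcal/mol; the 1,3-dioxolan-2-yl member, -5.7 kcal/mol. Does the reaction energy go along with the barrier here? Among the five members, in every pair that differs in both, the lower barrier in electronic energy above the complex of the two partners at ωB97M-V/def2-TZVP//B3LYP-D3(BJ)/def2-SVP in the gas phase goes with the lower reaction energy between the minima at the two ends of the path.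

We move on to the saddle point. For what comes, bond orders are Wiberg bond orders in the IAO basis, at B3LYP-D3(BJ)/def2-SVP. Where does H6 stand between O6 and N7? In the optimised structures, in rising order of the length of N7-H6 at the transition state: the 1,3-dioxolan-2-yl member, 1.14 Å, and the benzyl member, 1.14 Å, about the same; the 2-chlorophenyl member, 1.22 Å, and the 3,5-difluorophenyl member, 1.23 Å, about the same; the trifluoromethyl member, 1.43 Å. And the N7-H6 distance beside the barrier? Among the five members, in every pair that differs in both, the lower barrier in electronic energy above the complex of the two partners at ωB97M-V/def2-TZVP//B3LYP-D3(BJ)/def2-SVP in the gas phase goes with the longer N7-H6 distance at the transition state; in one further pair the barrier differs though that distance does not.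

Now the O6 side of H6. In rising order of the length of O6-H6 at the transition state: the trifluoromethyl member, 1.10 Å; the 3,5-difluorophenyl member, 1.25 Å, and the 2-chlorophenyl member, 1.27 Å, about the same; the 1,3-dioxolan-2-yl member, 1.38 Å, and the benzyl member, 1.38 Å, about the same. And the O6-H6 distance beside the barrier? Among the five members, in every pair that differs in both, the lower barrier in electronic energy above the complex of the two partners at ωB97M-V/def2-TZVP//B3LYP-D3(BJ)/def2-SVP in the gas phase goes with the shorter O6-H6 distance at the transition state; in one further pair the barrier differs though that distance does not.

We turn to the attack of O1 on the central carbon. In rising order of the length of C2-O1 at the transition state: the trifluoromethyl member, 1.85 Å; the 3,5-difluorophenyl member, 2.04 Å; the 2-chlorophenyl member, 2.08 Å, and the 1,3-dioxolan-2-yl member, 2.09 Å, and the benzyl member, 2.10 Å, about the same. The bond orders give a second view of this bond: in rising order of the share of its change in bond order that C2-O1 has made at the transition state: the 1,3-dioxolan-2-yl member, 25%, and the 2-chlorophenyl member, 25%, and the benzyl member, 25%, and the 3,5-difluorophenyl member, 28%, about the same; the trifluoromethyl member, 41%. For the bond that H6 enters, in rising order of the share of its change in bond order that N7-H6 has made at the transition state: the trifluoromethyl member, 32%; the 3,5-difluorophenyl member, 51%, and the 2-chlorophenyl member, 52%, about the same; the benzyl member, 61%, and the 1,3-dioxolan-2-yl member, 64%, about the same. For the bond that H6 leaves, in rising order of the share of its change in bond order that O6-H6 has made at the transition state: the trifluoromethyl member, 31%; the 3,5-difluorophenyl member, 51%, and the 2-chlorophenyl member, 53%, about the same; the benzyl member, 62%, and the 1,3-dioxolan-2-yl member, 65%, about the same.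

Now two members by themselves. The transition state of the trifluoromethyl member is early, and at the transition state of the trifluoromethyl member, N7-H6 and O6-H6 are about equally far along. Then the benzyl member: the transition state of the benzyl member is central, and N7-H6 is further along than C2-O1 at the transition state of the benzyl member.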